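In `C[C@@H:7]([OH:4])[CH2:1][CH:3]=O>>C[CH:7]=[O:4].O=[C:3]=[CH2:1].[H][H]` the new bond H4-H3 forms, and the bonds C3-H3, C7-C1 and O4-H4 break. In this step a hydrogen-hydrogen bond forms, a carbon-carbon bond breaks, a carbon-hydrogen bond breaks, a hydrogen-oxygen bond breaks, a carbon-carbon single bond becomes a double bond and a carbon-oxygen single bond becomes a double bond; the steps of its class, steps that start from one molecule, taken from two public data sets and computed anew, all share this pattern of bonds between the same elements. In the steps of one class the same bonds change and the same ones share an atom; the members have at most 8 non-hydrogen atoms.

What is the starting molecule? It is `C[C@@H](O)CC=O`, an open chain of four carbons with a hydroxyl group on one carbon and an aldehyde group at the end of the chain. No ring is drawn in it.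

What sits at the reacting atoms? C7 is a stereocentre and bears a methyl group, one hydrogen, the hydroxyl oxygen O4 and the methylene carbon C1. O4 bears H4. C1 bears two hydrogens and stands between C7 and C3. C3 is the aldehyde carbon and bears a doubly bonded oxygen and H3.

Which atoms make up the reacting ring? At the saddle point O4, H4, H3, C3, C1 and C7 form a ring of six atoms.

What comes out? The one molecule ends as three. H4 and H3 are joined in dihydrogen, `[H][H]`. C7-O4 rises to a double bond, and C7 now bears the methyl group, its hydrogen and O4 in acetaldehyde, `CC=O`. C1-C3 rises to a double bond, and C3 now bears two double bonds, one to C1 and one to its oxygen, in ketene, `C=C=O`.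

The two barriers told here count from the minimum at the reactant end of the path; in this class one molecule passes through the saddle point; all at B3LYP-D3(BJ)/def2-SVP, geometries and harmonic frequencies too, as an ideal gas at 298.15 K and 1 atm. To reach a free energy of activation the electronic barrier is corrected for zero-point energy, for thermal enthalpy and, through minus the temperature times its change, for entropy. In electronic energy the barrier is 72.8 kcal/mol, in free energy 66.7 kcal/mol: this step's correction comes to -6.1 kcal/mol. Four in five of 41 counted steps of the class show a correction from -8.7 kcal/mol to -5.5 kcal/mol, median -7.5 kcal/mol; this step's correction lies inside that range. To estimate a further step of this class, take 7.5 kcal/mol off its electronic barrier and expect to be within 2.0 kcal/mol, as for at least four in five counted steps. Tried on this step: 72.8 kcal/mol with 7.5 kcal/mol taken off comes to 65.3 kcal/mol; the calculation gives 66.7 kcal/mol: 1.4 kcal/mol off, inside the margin. On the same geometries the more reliable ωB97M-V/def2-TZVP gives this step an electronic barrier of 83.3 kcal/mol.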